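In `FC(F)(F)[C:4]([O:3][C@H:7](Cc1ccccc1)[CH:9]=[CH2:8])=[NH:6]>>FC(F)(F)[C:4](=[O:3])[NH:6][CH2:8]/[CH:9]=[CH:7]/Cc1ccccc1`, one bond has to be made and one has to be broken. N6-C8 forms. O3-C7 breaks. As drawn, from left to right, this step is a [3,3]-sigmatropic rearrangement of an allylic imidate to an amide (the Overman type). The reactant is a trifluoroacetimidate: C4 carries the trifluoromethyl group, a double bond to N6 and a single bond to O3, and N6 bears one hydrogen. O3 links C4 to C7, a stereocentre that carries a hydrogen, a benzyl group and the vinyl unit made of C9 and C8, with C8 as its methylene end. The product is a trifluoroacetamide: O3 is the carbonyl oxygen on C4, and N6, with one hydrogen, is bonded to C4 and to C8, now a saturated carbon with two hydrogens. Around C4, the C4-O3 bond rises to a double bond and the N6-C4 bond drops to a single bond. Along the carbon chain, the C7-C9 bond rises to a double bond and the C9-C8 bond drops to a single bond. The stereocentre at C7 is gone in the product: C7 is an alkene carbon with one hydrogen and the benzyl group, and its double bond to C9 is drawn trans, with C8 and the benzyl group on opposite sides. Every barrier here is an electronic energy at B3LYP-D3(BJ)/def2-SVP; the zero of every barrier is the reactant at its lowest located minimum; every structure stays as optimised in the gas phase; a solvent model changes the energy alone. This step's barrier stands at 27.9 kcal/mol in the gas phase and at 27.2 kcal/mol in a conductor-like polarizable continuum model of toluene: a change of -0.7 kcal/mol. Across the 395 steps counted in this class, eight of ten shifts lie from -1.7 kcal/mol to -0.2 kcal/mol, around a median of -1.0 kcal/mol; this step is one of the counted; it lies within that span. When a further step of the class is taken up, take 1.0 kcal/mol off the value in the gas phase, and the result estimates that step's barrier in the conductor-like model of toluene; that estimate has a margin of 0.8 kcal/mol (so far does the span reach from its median); no error of a continuum model is in that margin, only the spread of the shift; at 0.8 kcal/mol the margin is over half of the median's 1.0 kcal/mol: the rule says which way the barrier shifts rather than how far. Worked through for this step, 27.9 kcal/mol less 1.0 kcal/mol equals 26.9 kcal/mol, and the calculation in the conductor-like model of toluene has 27.2 kcal/mol; the two lie 0.3 kcal/mol apart, inside the margin; the barrier in the gas phase, left as it is, lies 0.7 kcal/mol from the value computed in the conductor-like model of toluene.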